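`c1c2nc(oc2ccc1)-c1[c:5]c(N(C[CH:3]=[CH2:7])C(=O)c2cnccc2Cl)c(F)cc1`

Notes on this step, groups first. C5 is the radical carbon of the aryl ring, flanked by the ring carbon bearing the nitrogen and the ring carbon bearing the benzoxazole. That nitrogen also carries the chloropyridine carbonyl group and the allyl group, whose methylene links it to C3. C3 is double-bonded to the terminal carbon C7. As drawn: `c1c2nc(oc2ccc1)-c1[c:5]c(N(C[CH:3]=[CH2:7])C(=O)c2cnccc2Cl)c(F)cc1>>c12ccccc1nc(o2)-c1[c:5]2c(c(F)cc1)N(C[CH:3][CH2:7]2)C(c1cnccc1Cl)=O`. The reaction is a six-membered ring closure by an aryl radical onto an allyl group. C7-C5 forms, and C7-C3 drops to a single bond. In the product C3 is the radical carbon, inside the new ring.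

What would one predict from the drawing alone? The forecaster reasoned that a localized aryl radical would be very reactive. It argued that trading the alkene pi bond for a strong carbon-carbon bond would release much energy. From that one would expect an early transition state with a long forming bond. The forecaster judged that the tether would add to the barrier. It reasoned that the link would have to bring C7 over the radical orbital at a suitable angle.

Now the geometry. The optimised structure shows C7-C5 measuring 2.36 Å in the transition structure. The forecast of 2.25 Å for C7-C5 came out 0.11 Å too short. The alkene bond appears as C7-C3 at 1.32 Å at the start of the path, then C7-C3 at 1.34 Å in the transition structure, then C7-C3 at 1.49 Å at the path's end. The closed ring has C7-C5 of length 1.51 Å at the end of the path.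

On to the energy. Counting starts at the starting minimum, in gas-phase electronic energy. Structures and energies were produced by OrbMol v2, which is a neural network potential. How high is the step? The calculation gives a barrier of 2.3 kcal/mol. The blind guess of 8.5 kcal/mol for the barrier turned out 6.2 kcal/mol too high. Last question, where the step lands: next comes a -38.9 kcal/mol reaction energy from start to end of the path. A single initial conformer stands behind the barrier. The potential was fitted to ωB97M-V with def2-TZVPD.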